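Which bonds have to be broken and made in `O=[C:5]1[CH2:7][C@@:4](c2ccc(F)cc2)(C(F)(F)F)[O:6]1>>O=[C:5]=[CH2:7].Fc1ccc([C:4](C(F)(F)F)=[O:6])cc1`? Two bonds break, C7-C4 and O6-C5. No bond forms between atoms that were apart, but C7-C5 rises to a double bond and C4-O6 rises to a double bond.

The step drawn here, read from left to right, is a [2+2] cycloreversion of a beta-lactone to a ketene and a carbonyl compound.

What are you looking at on the left? You have a ring of four atoms, running from C5 to C7 to C4 to O6 and back to C5. C5 is the carbonyl carbon of the lactone: it carries an oxygen outside the ring by a double bond, and single bonds join it to O6 and to C7. C7 is a methylene carbon with two hydrogens, and it links C5 to C4. O6 is the ring oxygen, with single bonds to C5 and to C4.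

And what sits on C4? It bears four different groups: O6, C7, a para-fluorophenyl group and a trifluoromethyl group. C4 is therefore a stereocentre, and the reactant is drawn as one definite configuration.

Now look at the right, where the four-membered ring is gone and you have two molecules. In the ketene, C5 has its outer oxygen and a double bond to C7, which has its two hydrogens. In the carbonyl compound, C4 has a double bond to O6 and still bears the para-fluorophenyl and trifluoromethyl groups, and it is no longer a stereocentre.

Geometries from B3LYP-D3(BJ)/def2-SVP; on them electronic energies in the gas phase, barriers from the reactant at its lowest located minimum.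

This step's barrier reads 57.8 kcal/mol at M06-2X/def2-TZVP and 58.9 kcal/mol at ωB97M-V/def2-TZVP, a move by +1.1 kcal/mol.

That move has a median of +0.7 kcal/mol in its class (164 steps computed alike) and runs from +0.1 kcal/mol to +1.6 kcal/mol in eight of ten: this step lies inside that span.

Add the class's median to a barrier at M06-2X/def2-TZVP: in eight of ten or more of these steps the sum lay within 0.9 kcal/mol of the barrier at ωB97M-V/def2-TZVP; on a next step of the class allow for as much.

For this step the sum is 58.5 kcal/mol and the barrier at ωB97M-V/def2-TZVP 58.9 kcal/mol: 0.4 kcal/mol apart, within the allowance; without the median added the miss is 1.1 kcal/mol; this step is itself among the 164 steps counted.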